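`COC(=O)C[C:2](=[O:8])[SiH3:6]`

A silyl group, a methylene group and a doubly bonded oxygen sit on the reacting carbon C2 of the reactant in `COC(=O)C[C:2](=[O:8])[SiH3:6]>>COC(=O)C[C:2][O:8][SiH3:6]`. As drawn, from left to right, this step is a 1,2-shift of silicon from carbon to oxygen in an acylsilane. The reactant, `COC(=O)C[C:2](=[O:8])[SiH3:6]`, is an open chain of three carbons: the ester carbonyl carbon, the methylene carbon and C2. The ester carbonyl carbon carries its own doubly bonded oxygen and a methoxy group, which makes that end of the chain a methyl ester. The methylene carbon stands between the two carbonyl carbons, so the ester group lies one carbon away from C2. Silicon Si6 carries three hydrogens, and its fourth bond runs to C2. Oxygen O8 is terminal and is bound to C2 alone. C2 therefore has three neighbours: Si6, O8 and the methylene carbon. Both molecules are neutral as drawn, and neither contains a ring. The methyl ester and the methylene group appear unchanged on the two sides of the arrow, and the three hydrogens stay on Si6. The changes are confined to the three labelled atoms. The Si6-C2 bond breaks, the new Si6-O8 bond forms, and C2-O8 drops to a single bond. In the product, `COC(=O)C[C:2][O:8][SiH3:6]`, O8 bears two single bonds, one to C2 and one to Si6, while C2 is drawn with just two single bonds, one to the methylene carbon and one to O8.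

Geometries from B3LYP-D3(BJ)/def2-SVP; on them electronic energies in the gas phase, barriers from the reactant at its lowest located minimum. This step's barrier is 38.2 kcal/mol at B3LYP/def2-SVP and 39.4 kcal/mol at B3LYP-D3(BJ)/def2-SVP: it moves by +1.2 kcal/mol. Eight of ten of the 81 steps of its class computed alike show a move between +0.6 kcal/mol and +2.1 kcal/mol, with a median of +1.3 kcal/mol: this step lies inside that span. The barrier at B3LYP/def2-SVP with the class's median added came within 0.8 kcal/mol of the barrier at B3LYP-D3(BJ)/def2-SVP in eight of ten or more of these steps: allow for as much on a next step of the class. For this step too the sum came within the allowance: 39.5 kcal/mol, 0.1 kcal/mol from its barrier at B3LYP-D3(BJ)/def2-SVP; without the median added the miss is 1.2 kcal/mol; this step is itself among the 81 steps counted.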